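`C[n:9]1[n:7][n:3][c:6](-c2ccc(C3CCCC3)o2)[n:8]1`

What does the drawing itself settle? The five-membered ring holds four nitrogens and one carbon. A methyl group sits on N9, and a furan ring bearing a cyclopentyl group sits on C6. The reaction as drawn is `C[n:9]1[n:7][n:3][c:6](-c2ccc(C3CCCC3)o2)[n:8]1>>C[N-:9][N+:8]#[C:6]c1ccc(C2CCCC2)o1.[N:7]#[N:3]`. C6-N3 and N9-N7 break, and N7 and N3 leave as one molecule of dinitrogen. N9, N8 and C6 stay joined in an open chain that keeps the methyl group and the furan ring.

The step drawn here, read from left to right, is a loss of dinitrogen from a 2,5-disubstituted tetrazole to a nitrile imine.

What could be expected from the structures alone? The forecaster reasoned that the delocalised ring would give up its stabilisation while the dinitrogen was only partly formed. It reasoned that the furan ring, its cyclopentyl group and the methyl group would lower the barrier somewhat. For the reaction energy, the forecaster reasoned that the stability of dinitrogen would only partly repay the lost delocalisation and the cost of the nitrile imine. It expected an uphill step, trimmed somewhat by the furan ring.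

Those are arguments, and a sceptic wants a number with a stated meaning. An energy needs a convention: the level is ωB97M-V/def2-TZVP//B3LYP-D3(BJ)/def2-SVP in the gas phase and the energies are given in electronic energy, unless something else is named; a barrier is counted from the reactant at its lowest located minimum. How high, then, is the saddle point? The climb comes out as a 51.0 kcal/mol barrier in electronic energy above the reactant at its lowest located minimum at ωB97M-V/def2-TZVP//B3LYP-D3(BJ)/def2-SVP in the gas phase.

The blind forecast of 41.0 kcal/mol for the barrier in electronic energy above the reactant at its lowest located minimum at ωB97M-V/def2-TZVP//B3LYP-D3(BJ)/def2-SVP in the gas phase came out 10.0 kcal/mol too low.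

Is a bare electronic figure the one to quote? With the zero-point term included, the calculation gives a 47.0 kcal/mol barrier in electronic energy with zero-point energy above the reactant at its lowest located minimum at ωB97M-V/def2-TZVP//B3LYP-D3(BJ)/def2-SVP in the gas phase. Enthalpy brings a 47.8 kcal/mol barrier in enthalpy above the reactant at its lowest located minimum at ωB97M-V/def2-TZVP//B3LYP-D3(BJ)/def2-SVP in the gas phase. Next comes free energy, with a 45.7 kcal/mol barrier in free energy (harmonic, 1 atm) above the reactant at its lowest located minimum at ωB97M-V/def2-TZVP//B3LYP-D3(BJ)/def2-SVP in the gas phase. And what of the low modes? Their treatment after Grimme yields a 46.1 kcal/mol barrier in free energy (low modes after Grimme, 1 atm) above the reactant at its lowest located minimum at ωB97M-V/def2-TZVP//B3LYP-D3(BJ)/def2-SVP in the gas phase.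

One more choice needs defining. The standard state of a free energy among dissolved species is the fixed concentration at which every species is counted. The harmonic treatment on that footing shows a 45.7 kcal/mol barrier in free energy (harmonic, 1 M) above the reactant at its lowest located minimum at ωB97M-V/def2-TZVP//B3LYP-D3(BJ)/def2-SVP in the gas phase. Its low-mode counterpart is a 46.1 kcal/mol barrier in free energy (low modes after Grimme, 1 M) above the reactant at its lowest located minimum at ωB97M-V/def2-TZVP//B3LYP-D3(BJ)/def2-SVP in the gas phase.

From where else could the count begin? The minimum at the reactant end of the path is a starting point of its own, and from it the climb stands as a 50.8 kcal/mol barrier in electronic energy above the minimum at the reactant end of the path at ωB97M-V/def2-TZVP//B3LYP-D3(BJ)/def2-SVP in the gas phase.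

Where does the step lead?

The path has a reaction energy of 23.3 kcal/mol in electronic energy between the minima at the two ends of the path at ωB97M-V/def2-TZVP//B3LYP-D3(BJ)/def2-SVP in the gas phase. It also has a reaction energy of 21.2 kcal/mol in electronic energy between the minima at the two ends of the path at B3LYP-D3(BJ)/def2-SVP in the gas phase. The two sides show a reaction energy of 24.9 kcal/mol in electronic energy between the separate, relaxed molecules of the two sides at ωB97M-V/def2-TZVP//B3LYP-D3(BJ)/def2-SVP in the gas phase.

The blind forecast of 17.0 kcal/mol for the reaction energy in electronic energy between the separate, relaxed molecules of the two sides at ωB97M-V/def2-TZVP//B3LYP-D3(BJ)/def2-SVP in the gas phase came out 7.9 kcal/mol too low.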